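Student: How close can somebody come to the transition state of this rearrangement from the drawn structures alone?

Let us begin with what the forecaster could see. It had the reactant `[H]/[C-:8]=[NH+:9]/[CH:3](C=C)[CH:5]=[CH2:2]` and the product `[H]/[N:9]=[CH:8]/[CH2:2]/[CH:5]=[CH:3]/C=C`, the list of bonds that change, and the name of the method and the medium. It had no energy, no distance and no bond order from the calculation.

Read the structures yourself. In the reactant C8 carries a formal negative charge and N9 a formal positive one. N9 is bonded to C3, and C3 bears two vinyl groups, one of them being C5 and C2. On the way to the product C8-C2 forms. C3-N9 breaks. C5-C2 drops to a single bond, and C3-C5 rises to a double bond. The product is drawn with no formal charges, and its carbon chain holds two double bonds next to each other.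

Now the reasoning. The forecaster reasoned that the charge separation at C8 makes the reactant high in energy and that this feature vanishes in the product. It reasoned also that the second vinyl group on C3 would end up conjugated with the new double bond. From both points the forecaster expected a strong driving force. A shift with such a driving force should, it argued, have a barrier well below that of an ordinary hydrocarbon rearrangement of this kind. The forecaster expected a transition state close to the reactant in character, and it expected the breaking bond to be only somewhat stretched there. The forming contact, it thought, would still be long.

What does the saddle point look like? The calculation gives lengths of 2.50 Å for C8-C2 and 1.94 Å for C3-N9 at the transition state, and the reacting atoms form a ring of five atoms there. For reference, the calculation has C3-N9 measuring 1.47 Å at the reactant end of the path, and it has C8-C2 measuring 1.51 Å at the product end of the path. The saddle point carries a single imaginary frequency of 394i cm-1.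

How far have the bonds changed? A word on terms: bond orders are Wiberg bond orders in the IAO basis and charges are IAO charges, at B3LYP-D3(BJ)/def2-SVP. The calculation finds that C3-N9 has covered 51% of the way to its product bond order at the transition state, while C8-C2 has covered 23% of the way to its product bond order. As an average, the two forming and breaking bonds have made 37% of their change in bond order on average. As for the sequence, along the path C3-N9 changes before C8-C2, and along the path the bonds change in one stage.

Only now do we need energies. The convention is this: the level is ωB97M-V/def2-TZVP//B3LYP-D3(BJ)/def2-SVP in the gas phase and the energies are given in electronic energy, unless something else is named; a barrier is counted from the minimum at the reactant end of the path. The calculation gives a reaction energy of -43.8 kcal/mol in electronic energy between the minima at the two ends of the path at ωB97M-V/def2-TZVP//B3LYP-D3(BJ)/def2-SVP in the gas phase. For the climb, the same saddle point gives a barrier in electronic energy above the minimum at the reactant end of the path in the gas phase of 18.4 kcal/mol at B3LYP-D3(BJ)/def2-SVP, 24.0 kcal/mol at M06-2X/def2-TZVP and 25.2 kcal/mol at ωB97M-V/def2-TZVP.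

Now we can go through the items one by one. On the breaking bond: the blind forecast of 1.95 Å for C3-N9 at the transition state came out 0.01 Å too long, which counts as a hit. On the forming bond: the forecast of 2.35 Å for C8-C2 came out 0.15 Å too short, which counts as a hit. On the position of the transition state: the blind forecast that the transition state would be early holds: this is an early transition state. On the barrier: the blind forecast of 15.0 kcal/mol for the barrier in electronic energy above the minimum at the reactant end of the path at ωB97M-V/def2-TZVP//B3LYP-D3(BJ)/def2-SVP in the gas phase came out 10.2 kcal/mol too low.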